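`C[N:1]([C:5](C1CC1)=[O:9])[Si:3](C)(C)C>>C/[N:1]=[C:5](\C1CC1)[O:9][Si:3](C)(C)C`

`C[N:1]([CH:5]=[O:9])[Si:3](C)(C)C>>C/[N:1]=[CH:5]/[O:9][Si:3](C)(C)C`

The two reactions drawn here belong to one class: read from left to right, each is a 1,3-shift of a silyl group from nitrogen to oxygen.

The cyclopropyl member and the hydrogen member share one core: an amide nitrogen, N1, carrying a methyl group and a trimethylsilyl group, with Si3 as the silicon. N1 is joined to the carbonyl carbon C5, and the carbonyl oxygen is O9. In both reactions Si3-O9 forms and Si3-N1 breaks, so the silyl group ends up on oxygen. The N1-C5 bond rises to a double bond, and the C5-O9 bond drops to a single bond. The one group that changes stands on C5: the cyclopropyl member has a cyclopropyl group there, and the hydrogen member has a hydrogen. C5 is the atom between N1 and O9, bonded to both. It never bonds to silicon, but the changed group stands directly on the carbon whose two bonds to N1 and O9 change. The cyclopropyl group is a three-membered carbon ring, attached through one ring carbon, and it comes through the reaction intact. Each product has a methyl-bearing nitrogen double-bonded to C5, and O9 links C5 to the trimethylsilyl group.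

One set of geometries, from B3LYP-D3(BJ)/def2-SVP, serves both levels; either member's barrier starts from the reactant at its lowest located minimum; at 1.0 kcal/mol or less a gap counts as too close to call; every barrier below is an electronic energy in the gas phase.

At B3LYP/def2-SVP the calculation gives 16.4 kcal/mol for the cyclopropyl member and 20.7 kcal/mol for the hydrogen member; the gap is 4.3 kcal/mol, and the lower barrier is the cyclopropyl member's.

The cyclopropyl member comes to a barrier of 17.2 kcal/mol at B3LYP-D3(BJ)/def2-SVP, the hydrogen member to one of 21.4 kcal/mol; the cyclopropyl member's is the lower by 4.2 kcal/mol.

Between B3LYP/def2-SVP and B3LYP-D3(BJ)/def2-SVP the two barriers move by +0.8 kcal/mol (the cyclopropyl member) and +0.7 kcal/mol (the hydrogen member); with its sign, as the hydrogen member's barrier less the cyclopropyl member's, the gap reads +4.3 kcal/mol and then +4.2 kcal/mol: a move of 0.1 kcal/mol.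

Taking the counted pairs of the class together, 244 pairs of 171 reactions, a barrier's move has a median size of 1.0 kcal/mol, a gap's move one of 0.2 kcal/mol, and eight of ten gaps move by no more than 0.5 kcal/mol; counted over the 166 pairs whose gap is called at B3LYP/def2-SVP: the same order at B3LYP-D3(BJ)/def2-SVP in 157, the other order in none, too close to call in 9; this pair is among those counted.

When a further pair of the class is taken up, carry the gap over from B3LYP/def2-SVP to B3LYP-D3(BJ)/def2-SVP unchanged and allow 0.5 kcal/mol, which covers eight cases of ten; a barrier by itself moves by 1.0 kcal/mol in the median, at least twice as far as a gap (0.2 kcal/mol); none of these numbers says how accurate either level is.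

With 0.1 kcal/mol, the move of this pair's gap lies within the allowance of 0.5 kcal/mol; the order of the two holds, with the cyclopropyl member the lower at B3LYP/def2-SVP as at B3LYP-D3(BJ)/def2-SVP.

How often such an estimate holds was counted on some computed cases of the class; for further cases it may hold less often.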